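Look first at what sits on the reacting atoms. In `[CH:3]#[N+:7][NH-:5]` the three-atom chain runs from C3, which bears one hydrogen, through the positively charged N7 to N5, which bears one hydrogen and the negative charge. In `C[C:4]#[C:9]C=O` the triple bond joins C4, which carries a methyl group, to C9, which carries the formyl group. Which bonds must appear? C3-C9 forms and N5-C4 forms, so a five-membered ring closes, drawn as `C[c:4]1[nH:5][n:7][cH:3][c:9]1C=O`.

What would you say about the energies from the drawings alone? A forecaster reasoned that the formyl group pulls electron density out of the triple bond and leaves C4 the more electrophilic carbon. It reasoned that the anionic N5 is the more nucleophilic end of the chain, so that this pairing of ends should be the matched one. The forecaster expected some cost for bending two linear partners. For the reaction energy, the forecaster argued that two pi bonds are traded for two sigma bonds and that the new ring should be strongly stabilised.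

Now you need a convention: energies are given in electronic energy at ωB97M-V/def2-TZVP//B3LYP-D3(BJ)/def2-SVP in the gas phase, unless something else is named, and a barrier is counted from the separated molecules. For the saddle point the calculation finds a barrier of 6.5 kcal/mol in electronic energy above the separated molecules at ωB97M-V/def2-TZVP//B3LYP-D3(BJ)/def2-SVP in the gas phase. On the climb: the blind forecast of 10.0 kcal/mol for the barrier in electronic energy above the separated molecules at ωB97M-V/def2-TZVP//B3LYP-D3(BJ)/def2-SVP in the gas phase was 3.5 kcal/mol too high. Between the two sides lies a -116.8 kcal/mol reaction energy in electronic energy between the separate, relaxed molecules of the two sides at ωB97M-V/def2-TZVP//B3LYP-D3(BJ)/def2-SVP in the gas phase. The blind forecast of -78.0 kcal/mol for the reaction energy in electronic energy between the separate, relaxed molecules of the two sides at ωB97M-V/def2-TZVP//B3LYP-D3(BJ)/def2-SVP in the gas phase was 38.8 kcal/mol too high.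

Is that the only barrier you can quote for this saddle point? Walk through the kinds of energy. With vibrations in their ground state you get a barrier of 7.9 kcal/mol in electronic energy with zero-point energy above the separated molecules at ωB97M-V/def2-TZVP//B3LYP-D3(BJ)/def2-SVP in the gas phase. The enthalpy of activation is the difference in enthalpy between the transition state and the starting molecules, that is, electronic energy plus zero-point and thermal terms. Here it appears as a barrier of 7.2 kcal/mol in enthalpy above the separated molecules at ωB97M-V/def2-TZVP//B3LYP-D3(BJ)/def2-SVP in the gas phase. What does the free energy do? The harmonic treatment yields a barrier of 19.7 kcal/mol in free energy (harmonic, 1 atm) above the separated molecules at ωB97M-V/def2-TZVP//B3LYP-D3(BJ)/def2-SVP in the gas phase. Treating the low modes differently gives a barrier of 19.5 kcal/mol in free energy (low modes after Grimme, 1 atm) above the separated molecules at ωB97M-V/def2-TZVP//B3LYP-D3(BJ)/def2-SVP in the gas phase. Changing the standard state as well leaves you with a barrier of 17.7 kcal/mol in free energy (low modes after Grimme, 1 M) above the separated molecules at ωB97M-V/def2-TZVP//B3LYP-D3(BJ)/def2-SVP in the gas phase.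

And what about other levels on the same geometries? Side by side, with the saddle point and the minima on both sides kept as optimised at B3LYP-D3(BJ)/def2-SVP, the barrier in electronic energy above the separated molecules in the gas phase comes to 4.0 kcal/mol at B3LYP-D3(BJ)/def2-SVP, 4.6 kcal/mol at PBE0-D3(BJ)/def2-TZVP, 7.0 kcal/mol at ωB97X-D/6-311+G(d,p), 6.6 kcal/mol at ωB97X-D/def2-SVP and 6.5 kcal/mol at ωB97M-V/def2-TZVP. Against the geometry's own level, going from B3LYP-D3(BJ)/def2-SVP to PBE0-D3(BJ)/def2-TZVP//B3LYP-D3(BJ)/def2-SVP, in electronic energy in the gas phase, moves the barrier, counted from the separated molecules, by 0.6 kcal/mol, which counts as about the same. Next, going from B3LYP-D3(BJ)/def2-SVP to ωB97X-D/def2-SVP//B3LYP-D3(BJ)/def2-SVP, in electronic energy in the gas phase, raises the barrier, counted from the separated molecules, by 2.6 kcal/mol. Finally, going from B3LYP-D3(BJ)/def2-SVP to ωB97X-D/6-311+G(d,p)//B3LYP-D3(BJ)/def2-SVP, in electronic energy in the gas phase, raises the barrier, counted from the separated molecules, by 3.0 kcal/mol.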